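What has to be made and broken in `CC/[CH:8]=[CH:4]/[CH:3]=[CH2:2].O=C1NC(=O)[CH:6]=[CH:7]1>>CC[C@H:8]1[CH:4]=[CH:3][CH2:2][C@@H:7]2C(=O)NC(=O)[C@H:6]12`? C2-C7 forms and C8-C6 forms. C3-C4 rises to a double bond, C2-C3 drops to a single bond, C4-C8 drops to a single bond and C7-C6 drops to a single bond. No pair of atoms loses its bond altogether. As drawn, from left to right, this step is a Diels-Alder reaction.

What must a sceptic ask of any barrier for this step? At which level was the saddle point located, and at which level was its energy taken? The saddle point and the minima on both sides were optimised at B3LYP-D3(BJ)/def2-SVP, in gas phase. At that saddle point the reacting atoms form a ring of six atoms, and the transition state is exo. Every other level here is a single point on those structures. What barrier does each of them give, then, and how far does it stand from the figure of the geometry's own level?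

For the energies, unless the sentence names something else, read every energy as electronic energy at B3LYP-D3(BJ)/def2-SVP in the gas phase and every barrier as measured from the separated molecules. The starting figure for this step is a barrier of 6.2 kcal/mol above the separated molecules, in electronic energy at B3LYP-D3(BJ)/def2-SVP in the gas phase. The first single point gives a barrier of 9.0 kcal/mol above the separated molecules, in electronic energy at M06-2X/6-31G(d)//B3LYP-D3(BJ)/def2-SVP in the gas phase. Does the basis set matter here? The same method with a second basis set gives a barrier of 10.4 kcal/mol above the separated molecules, in electronic energy at M06-2X/6-311+G(d,p)//B3LYP-D3(BJ)/def2-SVP in the gas phase, and a third basis set brings a barrier of 12.5 kcal/mol above the separated molecules, in electronic energy at M06-2X/def2-TZVP//B3LYP-D3(BJ)/def2-SVP in the gas phase. What remains is a different functional with its own basis set, which comes to a barrier of 10.5 kcal/mol above the separated molecules, in electronic energy at ωB97X-D/def2-SVP//B3LYP-D3(BJ)/def2-SVP in the gas phase.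

And what separates the two sides of the reaction? The geometry's own level has a reaction energy of -46.2 kcal/mol between the separate, relaxed molecules of the two sides, in electronic energy at B3LYP-D3(BJ)/def2-SVP in the gas phase. The first single point has a reaction energy of -51.4 kcal/mol between the separate, relaxed molecules of the two sides, in electronic energy at M06-2X/6-31G(d)//B3LYP-D3(BJ)/def2-SVP in the gas phase. The second basis set brings a reaction energy of -47.6 kcal/mol between the separate, relaxed molecules of the two sides, in electronic energy at M06-2X/6-311+G(d,p)//B3LYP-D3(BJ)/def2-SVP in the gas phase. The third brings a reaction energy of -44.8 kcal/mol between the separate, relaxed molecules of the two sides, in electronic energy at M06-2X/def2-TZVP//B3LYP-D3(BJ)/def2-SVP in the gas phase. The remaining single point has a reaction energy of -54.6 kcal/mol between the separate, relaxed molecules of the two sides, in electronic energy at ωB97X-D/def2-SVP//B3LYP-D3(BJ)/def2-SVP in the gas phase.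

How large is each shift of the barrier, then, taken level by level? To begin with, going from B3LYP-D3(BJ)/def2-SVP to M06-2X/6-31G(d)//B3LYP-D3(BJ)/def2-SVP, in electronic energy in the gas phase, raises the barrier, counted from the separated molecules, by 2.8 kcal/mol. With the second basis set, going from B3LYP-D3(BJ)/def2-SVP to M06-2X/6-311+G(d,p)//B3LYP-D3(BJ)/def2-SVP, in electronic energy in the gas phase, raises the barrier, counted from the separated molecules, by 4.2 kcal/mol. With the third, going from B3LYP-D3(BJ)/def2-SVP to M06-2X/def2-TZVP//B3LYP-D3(BJ)/def2-SVP, in electronic energy in the gas phase, raises the barrier, counted from the separated molecules, by 6.3 kcal/mol. Finally, going from B3LYP-D3(BJ)/def2-SVP to ωB97X-D/def2-SVP//B3LYP-D3(BJ)/def2-SVP, in electronic energy in the gas phase, raises the barrier, counted from the separated molecules, by 4.3 kcal/mol.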